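A thiophene ring and a phenyl ring, joined by a single bond between ring carbons, form the core of this molecule: `CCOC(=O)c1c(C)c(-c2ccccc2)s[c:8]1[NH:2][C:7](=[O:1])[C:6](=[O:4])[O:5]CC`. Around the thiophene, the phenyl ring sits on a carbon bonded to sulfur, a methyl group on the next carbon, and an ethyl ester on the carbon after that. The last ring carbon, C8, is also bonded to sulfur and carries N2. The motion is a rotation around the bond from carbon to nitrogen in an N-aryl amide. N2 holds H2, C8 and C7. C7 holds O1 and C6, and C6 holds O4 and O5, with an ethyl group on O5. The chain bears adjacent carbonyl groups, and the ethyl ester on the thiophene stands on the carbon beside C8. The origin of energies and structures is OrbMol v2, a neural network potential.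

The drawing leaves several matters open. Which group on N2 faces O1 at each minimum? Do the three bonds at N2 stay in one plane during the passage? What becomes of the contact between H2 and O4? Do the bonds on either side, C6-C7 and N2-C8, stay still? How much energy does the passage take?

The account begins with the groups on N2. At the start C8 stands on the side of O1, and at the end H2 does. The torsion angle O1-C7-N2-H2 passes from about 180° at the start to 118° at the saddle and to about 15° at the end. The torsion angle O1-C7-N2-C8 runs from about 0° through -116° at the transition state to about 180°. At the saddle point both groups on N2 lean away from O1, one on each face of the carbonyl plane. At the saddle point the angle sum at N2 comes to about 335°; it is 360° at the start and 358° at the end.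

The bond lengths follow. At the start C7-N2 is 1.35 Å, at the saddle point 1.43 Å, at the end 1.37 Å. At the saddle point C7-O1 is 1.19 Å; it is 1.21 Å at the start and 1.21 Å at the end. At the start C7-C6 is 1.54 Å, at the transition state 1.55 Å, at the end 1.53 Å.

Attention then moves along the chain to the atoms H2 and O4. The contact H2···O4 is 2.2 Å at the start, 2.7 Å at the saddle and 3.9 Å at the end. C6-C7 turns as well on the way. The departure from flat about C6-C7 runs from about 0° at the start to about 25° in the transition state and to about 70° at the end. OrbMol v2 aims to copy ωB97M-V/def2-TZVPD. The thiophene ring stands on the other flank of N2, attached through N2-C8. A turn about N2-C8 comes with the motion.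

Values are gas-phase electronic energy, measured from the starting minimum. The passage from the start to the saddle point costs a barrier of 21.0 kcal/mol. A single starting conformer stands behind the barrier. The second minimum sits 8.9 kcal/mol above the first. The same saddle point also sets a barrier of 12.1 kcal/mol for the way back. Only one of the two ways over the top was followed.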